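What a forecaster could see in this case was limited: the structures at both ends, the bonds that form and break, the level of theory and the medium. Nothing of the calculation would have been in view: no energy, no distance, no charge.

The reaction as drawn is `COc1ccccc1[SiH2:7][CH2:9][C:8]#[N:5]>>COc1ccccc1[SiH2:7][N:5]=[C:8]=[CH2:9]`. As drawn, from left to right, this step is a 1,3 shift of silicon from carbon to nitrogen in alpha-silyl nitriles.

In the left-hand structure Si7 bears two hydrogens and an aryl ring with a methoxy group ortho to silicon, and it is bonded to the methylene carbon C9. C9 is bonded to C8, and C8 is triply bonded to N5, so this structure ends in a cyano group. In the right-hand structure Si7 is bonded to N5, and the chain N5, C8, C9 carries two adjacent double bonds, with C9 as a methylene end. As drawn, the Si7-N5 bond forms and the Si7-C9 bond breaks. The C9-C8 bond rises to a double bond, while C8-N5 goes from a triple to a double bond. The aryl ring, its methoxy group and the two hydrogens on silicon stand unchanged in both drawings.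

From these drawings the forecaster pictured silicon bridging C9 and N5 at the transition state. The forecaster reasoned that silicon would take on extra coordination readily and would be five-coordinate at that point. The forecaster thought the ortho oxygen might add a weak contact to silicon and take some energy off the barrier. Against that, the forecaster argued that the nitrile unit would have to bend strongly and that the product should be less stable than the nitrile isomer. The forecaster judged that these costs would set the height of the barrier. The forecaster expected the breaking silicon-carbon bond to stretch beyond its normal value. The forecaster expected the forming silicon-nitrogen bond to stay longer than a normal single bond by a similar margin. The bridge should be nearly symmetric on that picture. The forecaster concluded that the transition state would be central.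

The calculation takes up these questions one at a time, and the energies need their convention. Unless something else is named, barriers are counted from the minimum at the reactant end of the path and given in free energy (low modes after Grimme, 1 atm), in the gas phase, at ωB97M-V/def2-TZVP//B3LYP-D3(BJ)/def2-SVP. The step as drawn has an 8.2 kcal/mol reaction energy between the minima at the two ends of the path, in free energy (low modes after Grimme, 1 atm) at ωB97M-V/def2-TZVP//B3LYP-D3(BJ)/def2-SVP in the gas phase.

How high is the climb to the saddle point? The medium comes up here for two solvents. Going from the gas phase to the SMD (solvation model based on density) continuum model of acetonitrile at B3LYP-D3(BJ)/def2-SVP, in electronic energy, moves the barrier, counted from the reactant at its lowest located minimum, by 1.0 kcal/mol: the two values count as about the same. Going from the gas phase to the SMD (solvation model based on density) continuum model of toluene at B3LYP-D3(BJ)/def2-SVP, in electronic energy, moves the barrier, counted from the reactant at its lowest located minimum, by 0.6 kcal/mol: the two values count as about the same. The choice of functional and basis set comes next. One set of structures, the saddle point and the minima on both sides as optimised at B3LYP-D3(BJ)/def2-SVP, gives a barrier in free energy (low modes after Grimme, 1 atm) above the minimum at the reactant end of the path in the gas phase of 55.7 kcal/mol at B3LYP-D3(BJ)/def2-SVP, 55.9 kcal/mol at B3LYP/6-31G(d), 53.1 kcal/mol at B3LYP-D3(BJ)/def2-TZVP, 54.6 kcal/mol at PBE0-D3(BJ)/def2-SVP and 53.1 kcal/mol at ωB97M-V/def2-TZVP. The blind forecast of 34.0 kcal/mol for the barrier in free energy (low modes after Grimme, 1 atm) above the minimum at the reactant end of the path at ωB97M-V/def2-TZVP//B3LYP-D3(BJ)/def2-SVP in the gas phase came out 19.1 kcal/mol too low.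

The geometry of that saddle point is the next matter. The optimised structure has a single imaginary frequency of 478i cm-1. The path has a single stage.

What are the distances around silicon? For the departing carbon, the calculation has an Si7-C9 distance of 1.92 Å at the reactant end of the path and an Si7-C9 distance of 2.43 Å at the transition state. The forecast of 2.22 Å for Si7-C9 came out 0.21 Å too short. For the arriving nitrogen, the optimised structures have an Si7-N5 distance of 1.76 Å at the product end of the path and an Si7-N5 distance of 2.26 Å at the transition state. The forecast of 2.05 Å for Si7-N5 came out 0.21 Å too short.

Distances alone leave the electronic side of the bridge open. The charges are IAO charges and the bond orders are of Wiberg's kind, in the IAO basis, at B3LYP-D3(BJ)/def2-SVP. The saddle point has an Si7-N5 bond order of 0.21 at the transition state and an Si7-C9 bond order of 0.24. The chain between the two ends of the bridge has a C9-C8 bond order of 1.32 and a C8-N5 bond order of 2.32.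

The charges can be read atom by atom along the path. The migrating atom carries a charge of 0.81 e on Si7 at the reactant end of the path and a charge of 0.98 e on Si7 at the transition state. The nitrogen end shows a charge of -0.25 e on N5 at the reactant end of the path and a charge of -0.37 e on N5 at the transition state. The methylene end shows a charge of -0.56 e on C9 at the reactant end of the path and a charge of -0.54 e on C9 at the transition state.

The motion across the saddle point involves both silicon bonds: of the stretching of the two forming and breaking bonds in the imaginary mode, Si7-N5 makes up 56%, and of the stretching of the two forming and breaking bonds in the imaginary mode, Si7-C9 makes up 44%.

How far has each of these bonds come at the saddle point? Si7-N5 stands at 23% of its change in bond order at the transition state, and Si7-C9 stands at 74% of its change in bond order. At the transition state, Si7-C9 is further along than Si7-N5. The two forming and breaking bonds have made 49% of their change in bond order on average at the transition state. The blind forecast that the transition state would be central holds: the saddle point is central.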